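Notes to self on one step: `CC(C)C/[C:7](=[C:8](\C)[CH3:2])[CH:5]=[O:6]>>CC(C)C/[C:7]([C:8](C)=[CH2:2])=[CH:5]/[OH:6]`.

The forecaster mistook H2-C2, which is in fact allylic and so activated, for a strong methyl bond with nothing to activate it, and reasoned that the barrier would owe its height to that bond.

The step drawn here, read from left to right, is a [1,5] sigmatropic shift of hydrogen from a methyl group, cis to the carbonyl group, to the oxygen of an enone or enal, giving a dienol.

Now the drawing, atom by atom. C7 carries an isobutyl group and the carbonyl carbon C5. C8 carries two methyl groups, and C2 is one of them. C5 holds O6 and one hydrogen of its own. On the left, double bonds stand at C8-C7 and C5-O6, and H2 sits on C2. On the right, the former H2 sits on O6, which is now the hydroxyl oxygen of the dienol. Reading the two sides against each other: H2-O6 forms and H2-C2 breaks. C2-C8 rises to a double bond and C7-C5 rises to a double bond. C8-C7 drops to a single bond and C5-O6 drops to a single bond. H2 thus travels from one end of the atom chain C2, C8, C7, C5, O6 to the other. The isobutyl group is the same on both sides, and so is the second methyl group on C8.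

Back to the forecast. The forecaster argued that H2 would have to sit roughly midway between a carbon and an oxygen that stood well apart. The forecaster reasoned that the dienol would be less stable than the aldehyde, since an enol hydroxyl and a new carbon-carbon double bond would replace the strong carbon-oxygen double bond and a carbon-hydrogen bond. The forecaster concluded that the step would be endothermic, and that this would push the transition state toward the product side. The forecaster pictured H2-C2 as considerably stretched at that point, and H2-O6 as already fairly short. The forecaster ended with a figure for the barrier and a figure for each of those two distances, and it expected a late transition state.

Those are the items to check, one at a time. A note on conventions for the energies: energies are given in enthalpy at B3LYP-D3(BJ)/def2-TZVP//B3LYP-D3(BJ)/def2-SVP in the gas phase, unless something else is named, and a barrier is counted from the reactant at its lowest located minimum.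

How high is the climb? For this step the calculation has a 24.3 kcal/mol barrier in enthalpy above the reactant at its lowest located minimum at B3LYP-D3(BJ)/def2-TZVP//B3LYP-D3(BJ)/def2-SVP in the gas phase. The blind forecast of 40.0 kcal/mol for the barrier in enthalpy above the reactant at its lowest located minimum at B3LYP-D3(BJ)/def2-TZVP//B3LYP-D3(BJ)/def2-SVP in the gas phase came out 15.7 kcal/mol too high.

For the two ends of the step, the computed energies give a reaction energy in enthalpy between the separate, relaxed molecules of the two sides at B3LYP-D3(BJ)/def2-TZVP//B3LYP-D3(BJ)/def2-SVP in the gas phase that comes to 8.7 kcal/mol.

What lies between those ends? The path has a single stage.

Next the distances, taking the carbon end of the moving hydrogen. On the methyl side, the optimised structures give H2-C2 measuring 1.10 Å at the reactant end of the path, then H2-C2 measuring 1.39 Å at the transition state. The forecast of 1.38 Å for H2-C2 came out 0.01 Å too short, which counts as a hit.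

Now the oxygen end. The path closes with H2-O6 measuring 0.97 Å at the product end of the path, against H2-O6 measuring 1.25 Å at the transition state. The forecast of 1.28 Å for H2-O6 came out 0.03 Å too long, which counts as a hit.

What do the atoms and bonds look like at the saddle point? By bond order is meant the Wiberg bond order in the IAO basis, by charge the IAO charge, at B3LYP-D3(BJ)/def2-SVP.

The charges come in pairs, reactant end and then saddle point. The moving atom has 0.16 e on H2 at the reactant end of the path, then 0.26 e on H2 at the transition state. At the carbon end there is -0.39 e on C2 at the reactant end of the path, then -0.46 e on C2 at the transition state. At the oxygen end there is -0.40 e on O6 at the reactant end of the path, then -0.42 e on O6 at the transition state.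

On to the bonds of the heavy-atom chain. The pair drawn single on the left shows C2-C8 with a bond order of 1.37 alongside C7-C5 with a bond order of 1.39. The pair drawn double on the left shows C8-C7 with a bond order of 1.33 alongside C5-O6 with a bond order of 1.43.

The two bonds to H2 come out with H2-C2 with a bond order of 0.44 and H2-O6 with a bond order of 0.42.

How far along the path does that put the saddle point? H2-C2 has covered 55% of the way to its product bond order, and H2-O6 has covered 50% of the way to its product bond order. At the transition state, H2-C2 and H2-O6 are about equally far along. On average the two forming and breaking bonds stand at 53% of their change in bond order at the transition state. The blind forecast that the transition state would be late does not hold: the transition state is central.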